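`C[C@H:6](F)[CH2:5][O:9][CH:4]=[O:2]`

The ring in which the bonds change has six atoms at the saddle point, H6, O2, C4, O9, C5 and C6, taken in that order around it, with the labels as they stand in `C[C@H:6](F)[CH2:5][O:9][CH:4]=[O:2]>>C[C:6](F)=[CH2:5].[O:9]=[CH:4][OH:2]`. The step drawn here, read from left to right, is an ester pyrolysis (syn elimination of an acid from a carboxylic or carbonic ester). The reactant, `C[C@H:6](F)[CH2:5][O:9][CH:4]=[O:2]`, is a formate ester. C4 bears one hydrogen, a double bond to O2 and a single bond to O9, and O9 is joined to the methylene carbon C5. C5 carries two hydrogens and is bonded to C6. C6 bears four different substituents as drawn: a fluorine atom, a methyl group, the hydrogen H6 and C5, and the drawn structure fixes its configuration. The hydrogen that moves therefore stands on the carbon that also bears the fluorine atom and the methyl group, while C5, the carbon that gives up its oxygen, bears neither of these groups.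

One bond forms in this step: H6-O2. Two bonds break: H6-C6 and C5-O9. C6-C5 rises to a double bond, O9-C4 rises to a double bond, and C4-O2 drops to a single bond. The two oxygens of the ester group exchange their roles: O2, the carbonyl oxygen of the reactant, takes up H6, and O9, which linked the formyl group to C5, remains on C4 as the new carbonyl oxygen.

The step gives two molecules. One is the fluoroalkene `[CH2:5]=[C:6](C)F`, in which C6 keeps its fluorine atom and its methyl group, and C5 is a methylene end with its two hydrogens. The methyl carbon, C6 and C5 remain joined in one chain. The other molecule is formic acid, `[O:9]=[CH:4][OH:2]`, in which C4 keeps its hydrogen and stays bonded to both oxygens, and O2 bears the former H6 as a hydroxyl group. The bond to fluorine and the bond to the methyl group stand outside the list of bonds that change. How far a bond has come means the share that it has made of its change in Wiberg bond order between the path's two ends; energies are electronic, at B3LYP-D3(BJ)/def2-SVP, in the gas phase, counted from the minimum at the reactant end of the path. The barrier comes to 53.8 kcal/mol, the reaction energy to +9.6 kcal/mol. The saddle point has H6-O2 at 1.31 Å (bond order 0.36), H6-C6 at 1.31 Å (bond order 0.45) and C5-O9 at 2.02 Å (bond order 0.37). The 208 steps of its class, computed alike, have a median of 53% for how far the three forming and breaking bonds have come at the saddle point, and eight of ten lie between 50% and 55%; here it is 53% on the mean: this step lies inside that span. Halved at the median of their reaction energies, +8.8 kcal/mol, these steps show a median of 52% at the saddle points of the less uphill half and of 53% in the other half: within a point of each other: in this class the two halves do not part; this step is of the more uphill half. Three classes computed alike, in the order of their median reaction energies, each with that median and with the median of how far the bonds have come at its saddle points: a 1,3-dipolar cycloaddition of an azomethine imine to an alkene, 126 steps: -37.4 kcal/mol, 31%; a 1,3-dipolar cycloaddition of a nitrile oxide to a carbonyl group, 50 steps: -28.4 kcal/mol, 30%; this step's class, 208 steps: +8.8 kcal/mol, 53%. Within 3 points of the median of this step's class: there lie eight of ten or more of its steps, and so much a next step of the class has to allow for.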